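`C/[N+:1]([O-:2])=[CH:6]/c1ccc(Cl)cc1.N#C[C:9]#[C:7]C#N`

The ring in which the bonds change has five atoms: C6, N1 and O2 of the nitrone `C/[N+:1]([O-:2])=[CH:6]/c1ccc(Cl)cc1`, and C7 and C9 of the alkyne `N#C[C:9]#[C:7]C#N`. In the nitrone, N1 carries a methyl group and a formal positive charge, O2 is bonded to N1 alone and carries the formal negative charge, and N1 is double-bonded to C6. C6 has one hydrogen and a phenyl ring with chlorine at the para position. In the alkyne, C7 and C9 are joined by the triple bond and each bears one cyano group. Note to self: these two carbons are alike as drawn, and the labels only record which one meets which end of the nitrone. Two bonds form: C6-C9 joins the nitrone carbon to one alkyne carbon, and O2-C7 joins the nitrone oxygen to the other. No bond breaks as drawn. C6-N1 drops to a single bond, and C9-C7 drops to a double bond. The product `C[N:1]1[O:2][C:7](C#N)=[C:9](C#N)[C@H:6]1c1ccc(Cl)cc1` has one new ring of five atoms, N1 and O2 carry no formal charge, C6 is a stereocentre as drawn, and C7 and C9 are the two alkene carbons of the ring.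

Of this reaction's class 57 reactions are computed by us and summarised on a card (the numbers of one class's reactions, counted together); each is, as drawn, a 1,3-dipolar cycloaddition of a nitrone to an alkyne; all of them pair a nitrone with a disubstituted alkyne. A barrier counts from the separated molecules; all energies are electronic, at ωB97M-V/def2-TZVP//B3LYP-D3(BJ)/def2-SVP in the gas phase. With 12.0 kcal/mol as their median, eight of ten of the card's barriers fall between 6.5 kcal/mol and 14.5 kcal/mol. Tried on its own members, each left out in turn, the median of the others misses the calculated barrier by 2.3 kcal/mol on the mean; 61% of these estimates lie within two kcal/mol. The card's estimate for this reaction, made without it, comes to 12.0 kcal/mol. Computed for this reaction itself, the barrier is 5.6 kcal/mol. This reaction's barrier falls under the lower end of the span of eight of ten of the card's barriers. The estimate came out 6.4 kcal/mol too high, a miss larger than the card's mean error of 2.3 kcal/mol. At the saddle point, for C6-C9 the card's middle eight tenths run from 2.07 Å to 2.28 Å, the card's estimate is 2.20 Å, the calculated length 2.28 Å; for O2-C7 the card's middle eight tenths run from 2.02 Å to 2.32 Å, the card's estimate is 2.12 Å, the calculated length 1.89 Å.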